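`C[N:4]1[C:1](=O)[CH2:5][C@H:9]1C=O`

A methyl group sits on the ring nitrogen N4, a carbonyl oxygen on C1 and a formyl group on C9 in the reaction as drawn, `C[N:4]1[C:1](=O)[CH2:5][C@H:9]1C=O>>C[N:4]=[C:1]=O.O=C[CH:9]=[CH2:5]`. The step drawn here, read from left to right, is a [2+2] cycloreversion of a beta-lactam to an alkene and an isocyanate. The reactant `C[N:4]1[C:1](=O)[CH2:5][C@H:9]1C=O` has a four-membered ring of N4, C1, C5 and C9. N4 is an amide nitrogen, bonded to the carbonyl carbon C1 and to C9. C5 is a methylene carbon between C1 and C9, and C9 is a stereocentre with one hydrogen. Two ring bonds break, C5-C1 and C9-N4, and the ring opens into two molecules. N4-C1 rises to a double bond, giving `C[N:4]=[C:1]=O`, where C1 now bears two double bonds, to N4 and to its oxygen. C5-C9 rises to a double bond, giving `[CH2:5]=[CH:9]C=O`, an aldehyde in which C5 is a terminal methylene and C9 is no longer a stereocentre. The geometries come from B3LYP-D3(BJ)/def2-SVP; the barriers, electronic energies in the gas phase, count from the reactant at its lowest located minimum. From B3LYP-D3(BJ)/def2-SVP to B3LYP-D3(BJ)/def2-TZVP this step's barrier goes from 53.9 kcal/mol to 49.5 kcal/mol: by -4.4 kcal/mol. Over 43 steps of the class, computed alike, that change has a median of -4.8 kcal/mol; its middle eight tenths run from -5.3 kcal/mol to -4.2 kcal/mol: this step lies inside that span. What to allow for on a next step of this class computed alike: 0.6 kcal/mol around the barrier at B3LYP-D3(BJ)/def2-SVP with the class's median added, as in eight of ten or more of these steps. With nothing added this step's barriers at B3LYP-D3(BJ)/def2-SVP and at B3LYP-D3(BJ)/def2-TZVP lie 4.4 kcal/mol apart; the sum with the median, 49.1 kcal/mol, is 0.4 kcal/mol off, within the allowance. This step belongs to the 43 steps counted.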